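What could the forecaster see, and what was hidden? It saw the two drawn structures, the list of bonds that change, and the method to be used; it saw no number. The reactant `C[N+:9]1([CH3:3])[C@H](C#N)[CH-:6]1` is a three-membered ring in which N9 bears a formal positive charge and two methyl groups, the neighbouring ring carbon C6 bears a formal negative charge, and the other ring carbon bears the cyano group. The product `C[N:9]1[C@H](C#N)[C@@H:6]1[CH3:3]` is a neutral ring of the same three atoms. Between the two drawings C3-N9 breaks and C3-C6 forms, and the three reacting atoms make a ring of three at the saddle point.

What did the forecaster make of this? The forecaster reasoned that C6 has no stabilising group of its own, and it thought the cyano group too remote to help. It reasoned that the charged reactant should gain a great deal when the charges are quenched. The forecaster argued that a step releasing so much energy should have a transition state close to the reactant in look. It expected the bond from the methyl carbon to nitrogen to be stretched but not gone, and it expected the new carbon-carbon contact to be the longer of the two. The forecaster thought that a shift of this type is electronically disfavoured, so that the barrier would not vanish.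

What has to be known to begin with? The geometry. In the reactant the calculation gives a C3-N9 distance of 1.47 Å in the reactant as the data set optimised it. At the saddle point it gives C3-N9 at 1.76 Å and C3-C6 at 1.95 Å at the transition state. The product shows a C3-C6 distance of 1.50 Å in the product as the data set optimised it.

Distances alone do not say how much bonding is left, so a second measure is needed: by bond order is meant the Wiberg bond order in the IAO basis, by charge the IAO charge, at B3LYP-D3(BJ)/def2-SVP on the data set's geometries. The saddle point has a C3-N9 bond order of 0.53 at the transition state and a C3-C6 bond order of 0.45. On how far each has come: C3-N9 has made 46% of its change in bond order, and C3-C6 has made 43% of its change in bond order. On the two compared: at the transition state, C3-N9 and C3-C6 are about equally far along.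

Where does the charge sit? In the reactant the calculation finds C6 with a charge of -0.46 e in the reactant as the data set optimised it and N9 with a charge of 0.06 e. At the saddle point it finds C6 with a charge of -0.30 e at the transition state and N9 with a charge of -0.15 e.

How high is the saddle point? A convention comes before any energy: the level is ωB97X-D3/def2-TZVP in the gas phase and the energies are given in electronic energy with zero-point energy, unless something else is named; a barrier is counted from the reactant as the data set optimised it. The energies at ωB97X-D3/def2-TZVP are those of the data set of Grambow, Pattanaik and Green; the set checked that the motion of the imaginary mode fits the bonds that change and reports no path followed down from the saddle point; bond orders, charges and any energy named at B3LYP-D3(BJ)/def2-SVP are ours, on the data set's geometries. The data set lists this step in the opposite direction: the side told here as the reactant is the one that it lists as the product, and the barrier told here is counted from the data set's own energies of the saddle point and of that side. The calculation gives a 52.1 kcal/mol barrier in electronic energy with zero-point energy at ωB97X-D3/def2-TZVP in the gas phase (above the reactant as the data set optimised it). What does the step release? The calculation gives a reaction energy of -57.6 kcal/mol in electronic energy with zero-point energy at ωB97X-D3/def2-TZVP in the gas phase (between the two sides as the data set optimised them). For the way back it gives a 109.7 kcal/mol reverse barrier in electronic energy with zero-point energy at ωB97X-D3/def2-TZVP in the gas phase (above the product as the data set optimised it).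

Now the verdicts, item by item. On the breaking bond: the blind forecast of 2.02 Å for C3-N9 at the transition state is 0.26 Å longer than the calculated value. On the forming bond: the forecast of 2.30 Å for C3-C6 is 0.35 Å longer than the calculated value. On the look of the saddle point: the blind forecast that the transition state would be early does not hold: this is a central transition state. On the barrier: the blind forecast of 24.0 kcal/mol for the barrier in electronic energy with zero-point energy at ωB97X-D3/def2-TZVP in the gas phase (above the reactant as the data set optimised it) lies 28.1 kcal/mol under the calculated value.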